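`Cl[c:6]1[cH:5]cc[c:4]([O:11][CH2:10][CH:7]=[CH2:8])[cH:1]1>>Cl[C:6]1=[CH:5]C=C[C:4](=[O:11])[C@H:1]1[CH2:8][CH:7]=[CH2:10]`

As drawn, the reactant is an allyl ether of a chlorinated benzene ring, and the product is a six-membered ring ketone with two ring double bonds, carrying the allyl group on the saturated ring carbon between the carbonyl group and the chlorine-bearing carbon. One bond forms, C1-C8, and one bond breaks, O11-C10.

In e, and in the order reactant end of the path, transition state, product end, the labelled atoms bear these IAO charges, at B3LYP-D3(BJ)/def2-SVP: C1 -0.22, -0.18, -0.16; C4 0.21, 0.28, 0.35; O11 -0.33, -0.45, -0.42; C10 -0.04, -0.15, -0.29; C7 -0.14, -0.16, -0.12; C8 -0.28, -0.19, -0.22; C5 -0.18, -0.17, -0.18; C6 0.01, 0.01, 0.03.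

O11 is the ether oxygen, joined in the reactant to the ring on one side and to the allyl methylene carbon C10 on the other; in the product O11 is the carbonyl oxygen and C10 is a terminal alkene carbon. The calculation finds that on the way to the transition state O11 and C10 have become more negative by 0.12 e and 0.11 e: the two largest such shifts among the labelled atoms.

Again reactant end, transition state, product end of the path: the Wiberg orders (IAO basis, at B3LYP-D3(BJ)/def2-SVP) of the bonds that change: C1-C8 0.00, 0.34, 0.94; O11-C10 0.94, 0.26, 0.00; C4-O11 1.07, 1.46, 1.79; C10-C7 1.02, 1.52, 1.97; C1-C4 1.37, 1.17, 0.95; C7-C8 1.97, 1.43, 1.03; C6-C1 1.39, 1.26, 1.02; C5-C6 1.42, 1.52, 1.74.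

C8 is the terminal alkene carbon of the allyl group in the reactant, and C1 is the ring carbon that bears a hydrogen and lies between the ether-bearing carbon and the chlorine-bearing carbon. In the computed bond orders, at the transition state O11-C10, which breaks, has gone through 72% of its change in bond order, the most among the bonds that form or break, and C1-C8, which forms, through 36%, the least.

In the mode that belongs to the single imaginary frequency of 359i cm-1 at the transition state, C1-C8 has the largest share of the stretching of the two forming and breaking bonds: 55%.

Added up over the changing bonds that end at one atom, the Wiberg orders at the reactant end of the path, at the transition state and at the product end come to: O11 (O11-C10 and C4-O11): 2.01, 1.72, 1.79, at the transition state neither lowest nor highest by as much as 0.10; C10 (O11-C10 and C10-C7): 1.96, 1.78, 1.97, lowest at the transition state.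

The saddle point, with its boat shape and a ring of six labelled atoms that holds C1-C8 and O11-C10, stands at a barrier in electronic energy above the reactant at its lowest located minimum at M06-2X/def2-TZVP//B3LYP-D3(BJ)/def2-SVP in the gas phase that comes to 44.9 kcal/mol.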